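I start with what is drawn. The ring compound is `C[CH:3]1OC(N)[C:4]1=O`, a ring of four atoms: C3, an oxygen, a carbon that bears an amino group, and C4. C3 carries a methyl group and one hydrogen, and it is bonded to the ring oxygen. C4 is the ketone carbon. The partner is ammonia, `[NH3:7]`, with nitrogen N7 and the hydrogen H7 that will move. The product is `C[CH2:3]OC(N)[C:4](=O)[NH2:7]`, an open chain with an ethyl ether at one end and a primary amide at the other.

I list the changes. C4-N7 forms. C3-C4 breaks, and the ring opens there. N7-H7 breaks. C3-H7 forms. The reacting atoms C3, C4, N7 and H7 make a ring of four atoms at the transition state.

What would one expect from the structures alone? The forecaster reasoned that C3 leaves as something like a carbanion and is a poor leaving group. It reasoned that an alkoxy-substituted carbon with a methyl group could not spread negative charge. The forecaster judged the neutral nitrogen a weak nucleophile, and it thought the tight four-atom transfer would add to the cost. A high climb was expected for these reasons. For the sequence, the forecaster pictured nitrogen bonding to C4 at the start, which should weaken the ring bond. It reasoned that C3-C4 would have to be largely broken before C3 could pull H7 off N7. The hydrogen shift was expected to be a distinct second phase behind the single transition state. The forecaster thought the carbanion would be largely formed at the transition state, so that the saddle point should lie late.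

Now I walk the path. Two conventions come with me. I note that by bond order is meant the Wiberg bond order in the IAO basis. For the energies, unless something else is named, an energy here is an electronic energy at B3LYP-D3(BJ)/def2-SVP in the gas phase, and a barrier is counted from the complex of the two partners.

I stop at a point near the reactant end and look at the nitrogen, the ketone carbon and the hydrogen: at 24% of the stretch of the path in which the bonds change the electronic energy at B3LYP-D3(BJ)/def2-SVP in the gas phase is 17.9 kcal/mol above the complex of the two partners, with C3-H7 at 2.70 Å (bond order 0.00), C4-N7 at 1.86 Å (0.44), N7-H7 at 1.02 Å (0.92), C3-C4 at 1.61 Å (0.86).

Next I want the top. Where does it lie? I look at all four bonds at once there: at 74% of that stretch the energy is 53.1 kcal/mol, with C3-H7 at 1.69 Å (bond order 0.23), C4-N7 at 1.56 Å (0.79), N7-H7 at 1.15 Å (0.59), C3-C4 at 2.20 Å (0.28).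

I commit to the height. The top of this path corresponds to a barrier in electronic energy above the complex of the two partners at B3LYP-D3(BJ)/def2-SVP in the gas phase that comes to 53.1 kcal/mol. A single-point energy on the same geometry yields a barrier in electronic energy above the complex of the two partners at ωB97M-V/def2-TZVP//B3LYP-D3(BJ)/def2-SVP in the gas phase that comes to 58.2 kcal/mol. On the height, the blind forecast of 48.0 kcal/mol for the barrier in electronic energy above the complex of the two partners at B3LYP-D3(BJ)/def2-SVP in the gas phase lies 5.1 kcal/mol under the calculated value.

Now the hydrogen. It leaves one atom and lands on another, and I ask how the two events relate. The computed path says that along the path N7-H7 and C3-H7 change together.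

What of the ring bond against the nitrogen-hydrogen bond? The blind forecast that C3-C4 would change before N7-H7 along the path has the numbers leaning for it: the bond orders put C3-C4 ahead, though it does not lead by enough on every measure for a firm call.

As for the place of the saddle point, the forecast that the transition state would be late does not hold: judged by how far the bond changes have come, the transition state is central.

One question is left, the number of phases. The forecast that the path would run in two stages does not hold: the path runs in one stage.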